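`Brc1ccc([CH2:9][OH:8])cc1.C[N:3]=[CH2:2]`

The reacting carbon C9 of `[OH:8][CH2:9]c1ccc(Br)cc1` bears a hydroxyl group through O8, the hydrogen H9, a second hydrogen and a benzene ring with bromine para to C9. The partner `[CH2:2]=[N:3]C` is an imine with a methyl group on N3 and a double bond from N3 to C2, whose carbon is a methylene end. As drawn, the reaction is `Brc1ccc([CH2:9][OH:8])cc1.C[N:3]=[CH2:2]>>Brc1ccc([CH:9]=[O:8])cc1.C[NH:3][CH3:2]`. As drawn, from left to right, this step is an uncatalysed transfer of two hydrogens from an alcohol to an imine. On the alcohol, the H9-C9 bond and the O8-H8 bond break. H9 passes to C2, where the H9-C2 bond forms, and H8 passes to N3, where the H8-N3 bond forms. C9-O8 rises to a double bond, and `[O:8]=[CH:9]c1ccc(Br)cc1` is the aldehyde carrying the bromine-bearing ring on C9. C2-N3 drops to a single bond, and C2 ends as a methyl group on N3. The product `C[NH:3][CH3:2]` is dimethylamine, in which N3 carries two methyl groups and the former H8. Every structure stays as optimised in the gas phase; a solvent model changes the energy alone; as its zero a barrier has the separated molecules; every barrier here is an electronic energy at B3LYP-D3(BJ)/def2-SVP. This step's barrier is 15.5 kcal/mol in the gas phase and 16.3 kcal/mol in a conductor-like polarizable continuum model of toluene; that makes a shift of +0.8 kcal/mol. Across the 167 steps counted in this class, the same change of medium shifts the barrier by +0.8 kcal/mol in the median, and by +0.4 kcal/mol to +1.1 kcal/mol in eight of ten; this step belongs to those counted and lies within that span. As for a further step of this class, the barrier in the gas phase plus 0.8 kcal/mol serves as the estimate of the one in the conductor-like model of toluene, the margin being 0.4 kcal/mol, the span's greatest distance from the median; the margin is on the shift alone, not on how true the continuum model is. For the step at hand, 15.5 kcal/mol plus 0.8 kcal/mol gives 16.3 kcal/mol, the very value computed in the conductor-like model of toluene, to the tenth; had nothing been added, 0.8 kcal/mol would lie between the two. This step's gas-phase barrier is better taken from ωB97M-V/def2-TZVP, which on the same geometries gives 26.6 kcal/mol.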